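Two bonds have to be made in `CC(=O)[C:9]#[N+:3][O-:4].CC(C)(C)[C:7]#[CH:2]>>CC(=O)[c:9]1[n:3][o:4][c:7](C(C)(C)C)[cH:2]1`, C9-C2 and O4-C7, and no bond has to be broken outright. The step drawn here, read from left to right, is a 1,3-dipolar cycloaddition of a nitrile oxide to an alkyne.

What are you looking at on the left? The nitrile oxide is `CC(=O)[C:9]#[N+:3][O-:4]`. Follow its chain: O4 is bonded to N3, N3 is joined by a triple bond to C9, and C9 carries an acetyl group, attached through its carbonyl carbon. As drawn, N3 has a formal positive charge and O4 a formal negative charge, so the molecule is neutral overall. The alkyne is `CC(C)(C)[C:7]#[CH:2]`. Its triple bond runs between C2 and C7. And what sits at those two carbons? C2 bears a hydrogen, and C7 bears a tert-butyl group.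

Now pair the ends. Which end of the alkyne goes to which end of the nitrile oxide? In the step as drawn, C9 meets the hydrogen-bearing C2, and O4 meets C7, the carbon with the tert-butyl group. At the saddle point, the reacting atoms C9, N3, O4, C7 and C2 form a ring of five atoms.

What becomes of the bonds already there? C9-N3, a triple bond in the nitrile oxide, stands as a double bond in the product, and C2-C7, a triple bond in the alkyne, stands as a double bond too. N3-O4 is drawn single on both sides. The product, `CC(=O)[c:9]1[cH:2][c:7](C(C)(C)C)[o:4][n:3]1`, is an isoxazole: what you see new is its ring of five atoms, with the acetyl group on C9, and no formal charge remains.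

On geometries from B3LYP-D3(BJ)/def2-SVP throughout: electronic energies in the gas phase, with barriers from the separated molecules. 3.3 kcal/mol at B3LYP-D3(BJ)/def2-SVP, 9.6 kcal/mol at ωB97M-V/def2-TZVP: this step's barrier moves by +6.3 kcal/mol between the two. For that change the class's median is +4.4 kcal/mol over 111 steps computed alike; eight of ten lie between +3.4 kcal/mol and +6.1 kcal/mol; this step lies over the upper end of that span. What to allow for on a next step of this class computed alike: 1.7 kcal/mol around the barrier at B3LYP-D3(BJ)/def2-SVP with the class's median added, as in eight of ten or more of these steps. This step's own sum, 7.7 kcal/mol, misses its barrier at ωB97M-V/def2-TZVP by 1.9 kcal/mol: more than the allowance; without the median added the miss is 6.3 kcal/mol; this step is itself among the 111 steps counted.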